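A: The forecaster could see the structures and the list of bonds that change, and it could see no number of the calculation.

B: Then put the step on the table.

A: As drawn, it reads `FC(CO[C@:9](C1[C@H]2[C@@H]3[C@H]4[C@H]([C@@H]([C@H]4C=C2)CC[C@@H](/C=C/C=C/c2ccccc2)O)C[C@H]3CC=1)([NH2+:10]CCC)[O-:1])(F)F.c1[c:2]([nH:8]ccc1)=[O:3]>>C1=C[C@H]2[C@@H]3[C@H]([C@@H]2CC[C@H](O)/C=C/C=C/c2ccccc2)C[C@H]2CC=C([C@H]1[C@@H]23)[C@:9]([OH:1])([NH:10]CCC)OCC(F)(F)F.[OH:3][c:2]1[n:8]cccc1`

B: What kind of step is that?

A: As drawn, the step is a proton relay via 2-pyridone that turns a zwitterionic tetrahedral adduct into the neutral form.

B: Read the drawing for me.

A: In the substrate, C9 carries O1, the nitrogen N10, a trifluoroethoxy group and a carbon of the ring frame. N10 bears a positive formal charge and H10, and O1 bears a negative formal charge. The pyridone is a six-membered ring, with H8 on N8 and O3 double-bonded to C2.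

B: And on the other side?

A: O1 carries the former H8, O3 carries the former H10, and N8 and N10 have each lost a hydrogen. O1-H8 and H10-O3 form, N10-H10 and N8-H8 break. The phenyl-bearing side chain and the ring frame hold no bond on the list.

B: How did the forecaster reason toward a barrier?

A: The forecaster reasoned that the separated charges around C9 would cost much energy. It expected their neutralisation to release a great deal of energy. The forecaster thought that the prearranged partners would need slight reorganisation. From those two points it reasoned its way to a figure for the barrier.

B: And toward the lengths?

A: The forecaster reasoned that the trifluoroethoxy group would make O1 somewhat less basic. It judged O1 the strongest base present all the same. O3 was thought to be a modest base until it gained charge from the loss of H8. H8 should therefore move from N8 toward O1 as the leading event, and N8-H8 should be clearly stretched at the transition state. O3 should then grow more basic and pull on H10. H10 should stay closer to N10, and H10-O3 should be a short contact and no finished bond.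

B: That is the forecast. What stands behind the numbers?

A: The neural network potential OrbMol v2 provided both energies and geometries. Gas-phase electronic energy is meant, measured from the path's first minimum, if nothing else is said; in that minimum the molecules form a single complex. A single initial conformer lies behind the barrier.

B: How high is the saddle point?

A: This step shows a barrier of 6.1 kcal/mol. The blind forecast of 3.0 kcal/mol for the barrier lies 3.1 kcal/mol under the calculated value.

B: Now the geometry. What are the reference distances for the four bonds?

A: The two bonds that break show N10-H10 at 1.04 Å at the path's reactant end and N8-H8 at 1.04 Å in the path's first minimum. The two bonds that form show O1-H8 of length 0.99 Å at the product end and H10-O3 at 1.00 Å in the path's last minimum.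

B: And the saddle point, around O1 and N10?

A: The optimised structure has an O1-H8 separation of 1.14 Å at the saddle and N10-H10 at 1.14 Å in the transition structure.

B: Is there a second measure beside the distances?

A: Yes: Wiberg bond orders were taken from GFN2-xTB. For those two bonds the calculation shows an O1-H8 bond order of 0.52 at the saddle point and an N10-H10 bond order of 0.63. The two carbon-oxygen bonds appear with an O3-C2 bond order of 1.35 and an O1-C9 bond order of 1.11.

B: What about the contact between H10 and the pyridone oxygen?

A: That pair has an H10-O3 bond order of 0.25 and H10-O3 at 1.41 Å in the transition structure. The guess of 1.45 Å for H10-O3 is 0.04 Å longer than the calculated value.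

B: That leaves the bond that breaks at N8.

A: The saddle point has an N8-H8 bond order of 0.34 and N8-H8 at 1.37 Å at the transition state. The forecast of 1.25 Å for N8-H8 is 0.12 Å shorter than the calculated value. The potential was built to copy ωB97M-V with def2-TZVPD. A correction fitted to DFT on similar steps lowered the energy of the saddle point by three tenths of a kcal/mol.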